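The question is which bonds change when `CS[C:5](=[S:3])[O:7][CH2:2][C@H:8](C)c1ccccc1` gives `CS[C:5]([SH:3])=[O:7]` and `C[C:8](c1ccccc1)=[CH2:2]`, and where this step stands in its class. In the reactant, C8 carries a methyl group, a phenyl ring, H8 and the methylene carbon C2; C2 carries O7, and O7 is joined to C5, which bears S3 through a double bond and also bears a methylthio group. As drawn, from left to right, this step is a Chugaev elimination. On the product side stand two molecules. In the first, C5 has a methylthio group, a double bond to O7 and a single bond to S3, and S3 bears the former H8. The second is an alkene, with C8 carrying the methyl group and the phenyl ring and C2 as its methylene end. C8 is drawn with a defined configuration in the reactant, and the alkene has none at that carbon. H8 passes from C8 to S3: H8-S3 forms and H8-C8 breaks. C2-O7 breaks as well. C8-C2 rises to a double bond, O7-C5 rises to a double bond, and C5-S3 drops to a single bond. At the transition state the reacting atoms form a ring of six atoms.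

The comparison is of electronic energies in the gas phase; by reaction energy is meant the difference between the separate, relaxed molecules of the two sides; the geometries come from B3LYP-D3(BJ)/def2-SVP and stay the same at both levels. For this step the calculation gives a reaction energy of 3.0 kcal/mol at B3LYP/def2-SVP and of 11.5 kcal/mol at B3LYP-D3(BJ)/def2-SVP: a shift of +8.5 kcal/mol. Among the 148 steps counted for this class, shifts run from +5.4 kcal/mol to +10.0 kcal/mol in eight cases of ten, with a median of +7.6 kcal/mol; this step is among those counted and lies inside that span. Given a further step of the class, the reaction energy at B3LYP-D3(BJ)/def2-SVP is estimated as the one at B3LYP/def2-SVP plus 7.6 kcal/mol; the margin is 2.4 kcal/mol (how far the span above reaches from its median); that margin is on the change of level alone. Applied to this step, the rule turns 3.0 kcal/mol into 10.6 kcal/mol (plus 7.6 kcal/mol); the value computed at B3LYP-D3(BJ)/def2-SVP is 11.5 kcal/mol; 0.9 kcal/mol apart, inside the margin.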